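Start with the ring of atoms in which the bonds change: at the saddle point of `C[CH:5]=O.C=[C:4]=[C:9](C)N>>C=[CH:4][C@:9](C)(N)[C:5](C)=O` the reacting atoms C4, H5, C5 and C9 form a ring of four. In this step, as in every member of its class, a carbon-carbon bond forms, a carbon-hydrogen bond forms, a carbon-hydrogen bond breaks and a carbon-carbon double bond becomes a single bond; the members are steps that start from two molecules, all from a public data set and recomputed here. For the class it counts which bonds change and which of them share an atom, nothing else in the molecules; no member has more than 10 non-hydrogen atoms.

Now the molecules, for my own later use. The one on the left, `C[CH:5]=O`, is acetaldehyde: C5 is the aldehyde carbon, and it carries a methyl group, a double bond to oxygen and H5. The partner, `C=[C:4]=[C:9](C)N`, is an allene with an amino group on it. Its chain of three carbons runs from an unlabelled methylene end through C4 to C9. C4 is the central carbon, doubly bonded on both sides and carrying no hydrogen. C9 is the other end of the chain and carries a methyl group and the amino group. Two bonds form in this step and one breaks. C5-H5 breaks, and H5 ends up on C4, where C4-H5 forms. C9-C5 forms between the two molecules. C9-C4 drops to a single bond. The product, `C=[CH:4][C@:9](C)(N)[C:5](C)=O`, is a ketone: C5 now bears C9 in place of H5, C9 is a stereocentre as drawn, with methyl, amino, acetyl and vinyl groups, and C4 with its new H5 is the inner carbon of that vinyl group.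

The two barriers are taken from the separated molecules; one level serves throughout, B3LYP-D3(BJ)/def2-SVP, for geometries and harmonic frequencies too; free energies are for ideal gases at 1 atm each, 298.15 K; in this class two molecules meet at the saddle point. To reach a free energy of activation the electronic barrier is corrected for zero-point energy, for thermal enthalpy and, through minus the temperature times its change, for entropy. This step's barrier is 50.7 kcal/mol in electronic energy and 63.3 kcal/mol in free energy: a correction of +12.6 kcal/mol. At the saddle point the two partners travel and tumble as one body; the free motion that is lost shows in the entropy term, +13.6 kcal/mol by itself. Four in five of 72 counted steps of the class show a correction from +10.0 kcal/mol to +14.5 kcal/mol, median +12.5 kcal/mol; this step's correction lies inside that range. A margin of 2.5 kcal/mol around the electronic barrier plus 12.5 kcal/mol took in at least four in five of these steps: keep it for a further step. On this step the rule predicts 63.2 kcal/mol, the calculation finds 63.3 kcal/mol, 0.1 kcal/mol away, inside the margin.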